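At the reactant end of the path, before any bond has started to change, the two partners are still separate molecules, and the whole step is drawn as `C/[C:6](C1OCCO1)=[S+:7]\[O-:2].C[CH:1]=[CH2:8]>>C[C@:6]1(C2OCCO2)[S:7][O:2][CH2:8][C@H:1]1C`. The step drawn here, read from left to right, is a 1,3-dipolar cycloaddition of a sulfine (a thiocarbonyl oxide) to an alkene.

Consider the sulfine, `C/[C:6](C1OCCO1)=[S+:7]\[O-:2]`. Its sulfur atom, S7, carries a formal positive charge and stands between two atoms: the carbon C6, to which it is drawn with a double bond, and the oxygen O2, which carries a formal negative charge and is drawn with a single bond to S7. The three atoms C6, S7 and O2 make a chain, and its two ends, C6 and O2, are the atoms that take up new bonds. C6 bears no hydrogen. Its two other substituents are a methyl group and a dioxolane ring, a five-membered ring with two oxygen atoms, attached through the carbon that lies between those oxygens. The ring's oxygens carry no labels and take no part in the bonds that change.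

The alkene partner, `C[CH:1]=[CH2:8]`, is propene. Its double bond joins C1 and C8. C1 is the inner carbon, with one hydrogen and a methyl group on it. C8 is a methylene end with no other substituent.

Two bonds form: C6-C1 and O2-C8. The carbon end of the sulfine thus meets the methyl-bearing carbon of the alkene, and the oxygen end meets the methylene end. C6-S7 drops to a single bond, and C1-C8 drops to a single bond. S7 and O2 remain joined, drawn with a single bond on both sides, and the product as drawn carries no formal charge on either.

The product, `C[C@@H:1]1[CH2:8][O:2][S:7][C@:6]1(C)C1OCCO1`, is a single molecule built on a saturated five-membered ring. Going round that ring, one meets C6, S7, O2, C8 and C1, and then C6 again. C6 keeps its methyl group and its dioxolane ring, C1 keeps its methyl group and its hydrogen, and C8 is now a methylene group bound to O2. Both C6 and C1 are drawn as stereocentres of defined configuration.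

At the saddle point the reacting atoms form a ring of five atoms, and the shape is endo. The path runs from that saddle point down to both ends, and the question now is what share of their change C6-C1 and O2-C8 have made there.

At B3LYP-D3(BJ)/def2-SVP in the gas phase: electronic energies, counted from the complex of the two partners; a bond's progress is the share made of its change in Wiberg bond order between the path's two ends. 20.4 kcal/mol is the barrier, -35.7 kcal/mol the reaction energy. At the saddle point C6-C1 measures 2.21 Å (bond order 0.39) and O2-C8 measures 2.17 Å (bond order 0.34). On the mean the two forming bonds have come 38% of their way at the saddle point; the 299 steps of its class computed alike show a median of 37%, eight of ten between 33% and 39%: this step lies at the upper edge of that span, within a point of its end. Cut in two at their median reaction energy, -30.6 kcal/mol, these steps part so: the more downhill half has its saddle points at a median of 36%, the other half at 38%: in this class the bonds have come less far at the saddle points of the more downhill steps; this step is of the more downhill half. The 87 classes computed alike, cut in three by their median reaction energies: in the most downhill third (-107.9 kcal/mol to -31.5 kcal/mol) the classes' saddle points lie at a median of 27%, in the middle third at 39%, in the third at the uphill end (-9.5 kcal/mol to +39.7 kcal/mol) at 51%; this step's class, at -30.6 kcal/mol, is of the middle third; for related steps textbooks know this direction, the more downhill the earlier the saddle point, as the Hammond postulate. In this step's class the bonds have come within 4 points of the class's median in eight of ten or more of the steps: so much to allow for on a next step of the class; less far the more downhill that next step is. A basis as small as def2-SVP describes oxidised sulfur poorly. With the geometries unchanged, a better level, ωB97M-V/def2-TZVP, gives this step a barrier of 29.0 kcal/mol and a reaction energy of -29.9 kcal/mol. At ωB97M-V/def2-TZVP the median reaction energy for this step's class would be about -27 kcal/mol in place of -30.6 kcal/mol.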